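What sits on the reacting atoms of `CC[C@H:2]([CH2:8][CH:9]=[CH2:1])[CH:7]=[CH2:6]>>CC/[CH:2]=[CH:7]\[CH2:6][CH2:1][CH:9]=[CH2:8]`? C2 carries an ethyl group and a hydrogen, and it is the one stereocentre of the reactant. Its other two neighbours are C7, the inner carbon of a vinyl group that ends in the methylene C6, and C8, the methylene of an allyl arm that runs on through C9 to the methylene end C1.

What skeleton do these atoms make? Read along the chain, they give C6, C7, C2, C8, C9, C1: two alkene units held apart by the single bond C8-C2. No ring is drawn on either side. The two ends of the chain, C1 and C6, are unsubstituted methylene carbons, and the ethyl group is the sole substituent on the chain.

Which bonds must change? C1 and C6 are the two ends, so the new bond C1-C6 forms, and C8-C2 breaks. This is a Cope rearrangement, in which one carbon-carbon single bond is traded for another and the two alkene units shift along the chain.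

What does the product look like? C6 and C1 are now two joined methylenes in the middle of an open chain. C2 is no stereocentre there: it is an alkene carbon that keeps its ethyl group, and the double bond to C7 is drawn cis, with the ethyl group and C6 on the same side. C8 has become the methylene end of a new vinyl group on C9.

What shape does the path pass through? At the transition state the reacting atoms form a ring of six atoms, a chair.

How high is the barrier at that chair?

No structure was relaxed in a solvent: each number there rests on single points at the gas-phase geometries and is set against the gas phase; energies are electronic, at B3LYP-D3(BJ)/def2-SVP, the barrier counted from the minimum at the reactant end of the path; 0.5 kcal/mol or less counts as about the same. The calculation finds a barrier of 31.7 kcal/mol in the gas phase for this step.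

For acetonitrile, the conductor-like model raises the barrier by 0.5 kcal/mol; SMD raises it by 0.1 kcal/mol: both count as about the same as in the gas phase. For toluene, the conductor-like model raises the barrier by 0.3 kcal/mol; SMD lowers it by 0.2 kcal/mol: both count as about the same as in the gas phase. Acetonitrile and toluene leave the barrier about where the other does, 0.2 kcal/mol apart, both in the conductor-like model.

Charges are IAO charges. The labelled atoms are the chain carbons C1, C2, C6, C7, C8 and C9: C1-C6 forms, C8-C2 breaks, C9-C8 and C2-C7 each rise to a double bond, and C1-C9 and C7-C6 each drop to a single bond. Signs aside, the labelled atoms bear about as much charge at the transition state as at the reactant end of the path. In every 100 steps computed alike whose labelled atoms bear about as much charge, signs aside, at the transition state, acetonitrile in the conductor-like model lowers the barrier in 51, raises it in 16 and leaves it about the same in 33: this step belongs to the 33 with about the same barrier; in SMD acetonitrile leaves this step's barrier about the same.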